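`[H]/N=[C:4](/ON)[CH2:6][CH2:7][NH2:3]`

The ring of four atoms in which the bonds change here is made up of C4, C6, C7 and N3, and the step as drawn is `[H]/N=[C:4](/ON)[CH2:6][CH2:7][NH2:3]>>[CH2:6]=[CH2:7].[H]/N=[C:4](/ON)[NH2:3]`. The reactant `[H]/N=[C:4](/ON)[CH2:6][CH2:7][NH2:3]` is an open chain. C4 carries three groups: a doubly bonded nitrogen with its hydrogen, an oxygen that in turn bears a terminal nitrogen, and the two-carbon link of C6 and C7. That link ends in the amino nitrogen N3 on C7.

Setting the two sides against each other gives the bookkeeping. On the right stand `[CH2:6]=[CH2:7]`, which contains C6 and C7, and `[H]/N=[C:4](\[NH2:3])ON`, in which C4 now bears three nitrogen or oxygen neighbours: the doubly bonded nitrogen, the oxygen with its terminal nitrogen, and N3. The new bond is C4-N3. C6-C4 breaks, and C7-N3 breaks. C6-C7 rises to a double bond. So N3 moves from C7 to C4, and the two methylene carbons leave as one molecule. Each of the four sides of the ring is therefore a bond that changes.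

Three questions stand open. Where along the path does the transition state lie? How high is it? Do the bonds change together or one after the other?

Following the ring calls for two conventions. Bond orders are Wiberg bond orders in the IAO basis and charges are IAO charges. The level is B3LYP-D3(BJ)/def2-SVP in the gas phase and the energies are given in electronic energy, unless something else is named; a barrier is counted from the minimum at the reactant end of the path.

The atom to watch is N3, placed in the ring between C4 and C7, and the third bond to keep in view is C6-C4. At 50% of the stretch of the path in which the bonds change the electronic energy at B3LYP-D3(BJ)/def2-SVP in the gas phase is 68.8 kcal/mol above the minimum at the reactant end of the path, with C4-N3 at 1.58 Å (bond order 0.72), C6-C4 at 1.94 Å (0.62), C7-N3 at 1.63 Å (0.84).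

Where, then, does the transition state lie? The transition state lies at 63% of the stretch of the path in which the bonds change, and judged by how far the bond changes have come, the transition state is central. As for its height, the calculation gives a 76.0 kcal/mol barrier in electronic energy above the minimum at the reactant end of the path at B3LYP-D3(BJ)/def2-SVP in the gas phase. Next to that value stands a 79.6 kcal/mol barrier in electronic energy above the minimum at the reactant end of the path at ωB97M-V/def2-TZVP//B3LYP-D3(BJ)/def2-SVP in the gas phase. Which of the two bonds at N3 has come further at this point? C4-N3 is further along than C7-N3 at the transition state.

The sequence across the whole stretch comes next. Along the path the bonds change in one stage. Within it, along the path C4-N3 changes before C7-N3, and along the path C6-C4 lags behind C4-N3. Each bond can also be placed by itself: C4-N3 reaches half of its change at 38% of the stretch of the path in which the bonds change, C6-C4 reaches half of its change at 57% of that stretch, and C7-N3 reaches half of its change at 66% of that stretch.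

The path now runs on beyond the transition state. What to look at there are C6-C4 and C7-N3, the two bonds that break. At 73% of the stretch of the path in which the bonds change the electronic energy at B3LYP-D3(BJ)/def2-SVP in the gas phase is 71.3 kcal/mol above the minimum at the reactant end of the path, with C4-N3 at 1.49 Å (bond order 0.91), C6-C4 at 2.20 Å (0.20), C7-N3 at 1.92 Å (0.35). At 73% of that stretch the path is not yet at its end: the energy there lies 58.4 kcal/mol above the minimum at the product end of the path. The step as drawn comes with a reaction energy of 12.9 kcal/mol in electronic energy between the minima at the two ends of the path at B3LYP-D3(BJ)/def2-SVP in the gas phase.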